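The bonds to be made and broken in this case are those of `C[C@@:9]1(c2c(F)c(F)c(F)c(F)c2F)[CH:1]=[CH:8][O:2]1>>C/[C:9](c1c(F)c(F)c(F)c(F)c1F)=[CH:1]/[CH:8]=[O:2]`. O2-C9 breaks. O2-C8 rises to a double bond, C1-C9 rises to a double bond, and C8-C1 drops to a single bond. No bond forms between atoms that are unconnected in the reactant. The step is an isomerisation: both sides hold the same atoms, and neither side carries a formal charge.

The reactant `C[C@@:9]1(c2c(F)c(F)c(F)c(F)c2F)[CH:1]=[CH:8][O:2]1` is built on a four-membered ring of O2, C9, C1 and C8. O2 is bonded to both C8 and C9, and the one double bond of the ring joins C1 and C8. Each of C1 and C8 bears one hydrogen. C9 is the saturated ring carbon: besides O2 and C1 it carries a methyl group and a pentafluorophenyl group. These four substituents are all different, and C9 is a stereocentre. No bond of the methyl group or of the pentafluorophenyl group changes in the reaction.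

The product `C/[C:9](=[CH:1]/[CH:8]=[O:2])c1c(F)c(F)c(F)c(F)c1F` is an open chain running from C9 through C1 and C8 to O2. O2 is now bonded to C8 alone, as the oxygen of an aldehyde group, and C8 keeps its hydrogen. C9 is a doubly bonded carbon that still bears the methyl and pentafluorophenyl groups, and its stereocentre is gone. C1 stands in a carbon-carbon double bond on both sides, with C8 as its partner in the reactant and C9 as its partner in the product. Across C1-C9, the product is drawn with the methyl group trans to C8 and the pentafluorophenyl group cis to it.

What the drawings leave open is the energy of the saddle point that links these two structures.

Each number in a solvent rests on single points at the gas-phase geometries, in electronic energy at B3LYP-D3(BJ)/def2-SVP, and is set against the gas phase; the barrier is counted from the minimum at the reactant end of the path; up to 0.5 kcal/mol counts as about the same. The calculation finds a barrier of 23.9 kcal/mol in the gas phase for this ring opening. In acetonitrile the conductor-like model lowers the barrier by 1.6 kcal/mol and SMD lowers it by 1.5 kcal/mol. In toluene the conductor-like model lowers the barrier by 0.8 kcal/mol and SMD lowers it by 0.7 kcal/mol. In the conductor-like model the barrier comes out 0.8 kcal/mol lower in acetonitrile than in toluene. Charges are IAO charges. The labelled atoms are O2, C1, C8 and C9, the atoms of the ring as drawn in the reactant, and the bonds that change at them are O2-C9, O2-C8, C1-C9 and C8-C1. At the transition state the labelled atoms bear 0.21 e more charge, signs aside, than at the reactant end of the path. In every 100 steps computed alike whose labelled atoms bear over 0.10 e more charge, signs aside, at the transition state, acetonitrile in the conductor-like model lowers the barrier in 64, raises it in 16 and leaves it about the same in 20: this step belongs to the 64 with the lower barrier; in SMD acetonitrile lowers this step's barrier.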